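The forecaster's first thought on seeing the substrate was that its radical should be strongly stabilised. As drawn, the step is `[C@@H]12[C@@H]([CH:3]=[C:5](C=O)[C:9](O)[C@]1(CCCC2(C)C)C)OC(/C=C/C=C/C=C/C)=O.COC([CH:4]=[CH2:8])=O>>O(C(/C=C/C=C/C=C/C)=O)[C@H]1[C@@H]2[C@](C)(CCCC2(C)C)[C@:9]([C:5](=[CH:3]1)C=O)(O)[CH2:8][CH:4]C(OC)=O`. As drawn, the step is an attack of a carbon radical on an alkene that carries an acceptor group.

Reading the structures for my own notes: C9 carries a hydroxyl group and is bonded to C5, which bears the formyl group and is drawn with a double bond to C3. The new bond is C9-C8, made to the methylene end of methyl acrylate. C8-C4 drops to a single bond, and the product has its radical on C4, which bears the ester group.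

The forecaster reasoned that a lone pair on the hydroxyl oxygen would donate into the singly occupied orbital. The forecaster expected the spin to spread allylically over the double bond between C5 and C3, and mistakenly counted on the formyl group for further delocalisation, though that group sits on the middle carbon of the allyl unit, where the singly occupied orbital has a node. On the forecaster's reasoning, addition should sacrifice all of that, and the product radical would regain only ester stabilisation. The forecaster concluded that the step would have little driving force and that its barrier should sit well above that of a simple hydroxyalkyl radical adding to an acrylate.

Polarity should help somewhat, since the hydroxyl-bearing radical should be nucleophilic and the acrylate electron-poor. The forecaster judged that the formyl group would reduce this nucleophilicity and limit the help. It also reasoned that C9 would have to pyramidalise on becoming a fully substituted centre beside a quaternary ring-fusion carbon with an angular methyl group, and that this would work against the addition.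

The forecaster expected a transition state somewhat later than for reactive alkyl radicals, because there would be little driving force. Repulsion between the partners should still keep C9-C8 fairly long.

Now the calculation. The structures and energies rest on a neural network potential, OrbMol v2. The zero is the complex of both partners, with gas-phase electronic energy.

The addition has a 22.3 kcal/mol barrier, and the blind guess of 14.0 kcal/mol for the barrier proved 8.3 kcal/mol too low. For the step as a whole, the calculation finds a reaction energy of 6.9 kcal/mol, between the two end minima. Just one starting arrangement and conformer of the partners was followed.

On to the geometry, one bond at a time, with the pictures side by side. On the acrylate side, the optimised structures have C8-C4 of length 1.32 Å at the reactant end, C8-C4 at 1.38 Å at the saddle point and C8-C4 at 1.48 Å at the product end. Inside the six-membered ring of the substrate, the same three pictures give a C5-C9 separation of 1.39 Å in the path's first minimum, C5-C9 at 1.47 Å in the transition state and C5-C9 at 1.52 Å at the path's end. Its neighbour in the ring shows C3-C5 at 1.40 Å in the path's first minimum, C3-C5 at 1.34 Å in the transition structure and C3-C5 at 1.33 Å at the path's product end.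

That leaves the new bond. The product shows C9-C8 of length 1.58 Å at the product end. The saddle point has C9-C8 at 2.11 Å at the saddle point, and the guess of 2.22 Å for C9-C8 came out 0.11 Å too long. The potential approximates ωB97M-V/def2-TZVPD.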